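Start with what sits on the reacting atoms in `C[CH3:1].[H]/N=[C:8](\C)[NH2:9]>>[H]/N=[C:8](\C)[CH2:1]C.[NH3:9]`. On the left stand two molecules, ethane and acetamidine. C1 is one of the two equivalent carbons of ethane: it bears a methyl group and three hydrogens, H1 among them. C8 is the carbon of acetamidine that bears both nitrogens: the amino nitrogen N9, with its two hydrogens, on a single bond, and a second nitrogen, with one hydrogen, on a double bond. A methyl group completes C8. In this step a carbon-carbon bond forms, a hydrogen-nitrogen bond forms, a carbon-hydrogen bond breaks and a carbon-nitrogen bond breaks; the steps of its class, steps that start from two molecules, taken from a public data set and computed anew, all share this pattern of bonds between the same elements. The sorting looks at the changing bonds and at which of them share an atom, at nothing beyond in the molecules; the members hold up to 10 non-hydrogen atoms. Which bonds change between these atoms? C1-H1 breaks and C8-N9 breaks; C8-C1 forms and N9-H1 forms. What does each atom exchange? C1 gives up H1 and takes C8 as its new partner, while N9 gives up C8 and takes H1. Which atoms make up the saddle point's ring? C1, H1, N9 and C8 form a ring of four atoms there. And what is new on the right? In `[H]/N=[C:8](\C)[CH2:1]C`, C8 bears an ethyl group, with C1 as its attached carbon, in the position N9 held. N9, now with the former H1 as its third hydrogen, is ammonia, `N`. B3LYP-D3(BJ)/def2-SVP, gas phase, for energies, geometries and harmonic frequencies alike; in this class two molecules meet at the saddle point, and both barriers count from the separated molecules. Vibrations keep half a quantum each even at absolute zero: the zero-point energy; its change on the way to the saddle point goes into the barrier. A correction of -1.5 kcal/mol leads from this step's barrier of 79.7 kcal/mol in electronic energy to 78.2 kcal/mol with zero-point energy. Over 130 counted steps of the class: a median correction of -1.6 kcal/mol, -2.6 kcal/mol to -0.4 kcal/mol for four in five; this step's correction lies inside that range. On a further step of the class take 1.6 kcal/mol off the electronic barrier and keep a margin of 1.2 kcal/mol: that held in at least four of five counted steps. Applied here the rule yields 78.1 kcal/mol, the calculation 78.2 kcal/mol; that leaves 0.1 kcal/mol, which is inside the margin.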